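How high is the barrier when this coupling hands its fluoroaryl group from boron to palladium? Here is the step, from start to end: `[Pd+:6](<-[OH:5][B-:3]1(OCCO1)[c:1]1ccc(F)cc1)(<-[P:2](c1ccccc1)(c1ccccc1)c1ccccc1)[c:4]1c(cc(NC(=O)c2ccccc2O)cc1)N>>[Pd:6]([c:4]1c(cc(NC(c2ccccc2O)=O)cc1)N)(<-[P:2](c1ccccc1)(c1ccccc1)c1ccccc1)(<-[OH:5][B:3]1OCCO1)[c:1]1ccc(cc1)F`. The step is the transmetalation of an aryl boronate to palladium. In the start, Pd6 carries the positive charge and holds the aminoaryl ring at C4, a phosphine at P2 and the hydroxyl oxygen O5. B3 carries the negative charge and holds O5, C1 of the fluorophenyl ring and the oxygens of a diol ring. The ring on C4 also bears an amino group and a hydroxybenzamide. The phosphine is triphenylphosphine, bound through P2. The drawing leaves it out, but C1 bridges B3 and Pd6 from the start. The origin of energies and structures is a neural network potential named OrbMol v2.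

The forecaster saw a cationic palladium paired with a tetrahedral boronate, and took this ready-made arrangement to mean that no ligand had to leave. It reasoned that the aryl group only had to slide across a compact ring of Pd6, O5, B3 and C1. The tetrahedral boron seemed electron-rich, which it took to have weakened C1-B3 already, and the para fluorine was judged to leave the aryl group a competent nucleophile. The phosphine opposite the receiving site was thought to push the barrier up somewhat, though the climb was still pictured as a modest one. It placed the saddle early to central, with the forming bond not far above its final length and the breaking bond only partly stretched. It expected a clearly downhill step, as the charge separation vanished, a strong metal-aryl bond formed and boron became planar with oxygen support, even after paying for an aryl group opposite the phosphine and a weaker oxygen link.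

Now the calculation. The potential mimics ωB97M-V with def2-TZVPD. The bond Pd6-C1 is completed, and C1-B3 is lost. At the saddle point C1 stands opposite P2, and O5 opposite C4. Pd6-C1 is 2.14 Å at the saddle point, against 2.32 Å in the first minimum and 2.04 Å in the second minimum. On the forming bond at the saddle point the forecaster offered 2.20 Å, which is 0.06 Å too long. C1-B3 is 1.64 Å in the first minimum and 2.00 Å at the saddle. On the breaking bond at the saddle point the forecaster said 1.85 Å, which is 0.15 Å too short. The angle Pd6-C1-B3 is 83° in the first minimum and 74° at the saddle. Pd6-P2 runs from 2.26 Å in the first minimum to 2.32 Å in the transition structure and to 2.38 Å in the second minimum. Pd6-C4 moves from 1.97 Å in the first minimum to 1.97 Å in the transition structure and to 1.98 Å in the second minimum. The total of the angles between the oxygens at B3 moves from 325° through 341° in the transition state to 360°.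

Gas-phase electronic energy is meant, measured from the starting form. The step costs a climb of 10.2 kcal/mol to the saddle point. One initial conformer underlies the barrier. On the barrier the forecaster said 10.0 kcal/mol, which is 0.2 kcal/mol too low. The second minimum sits 1.4 kcal/mol below the first, leaving a barrier of 11.6 kcal/mol for the way back. For the end minus the start the guess stood at -18.0 kcal/mol, 16.6 kcal/mol too low. The remaining steps of the cycle were not computed.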